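`O=[C:5]1CC[N:4]1[CH3:6]`

The bonds to be made and broken, C5-H6, C6-H6 and N4-C5, stand in the drawn reaction `O=[C:5]1CC[N:4]1[CH3:6]>>O=[CH:5]CC[N:4]=[CH2:6]`. The steps of one class all share one pattern of changing bonds between the same elements; in this step a carbon-hydrogen bond forms, a carbon-hydrogen bond breaks, a carbon-nitrogen bond breaks and a carbon-nitrogen single bond becomes a double bond; the members are steps that start from one molecule, taken from two public data sets and computed anew. For the class it counts which bonds change and which of them share an atom, nothing else in the molecule; no member has more than 10 non-hydrogen atoms. The reactant is a saturated four-membered lactam, a ring of the nitrogen N4, the carbonyl carbon C5 and two methylene carbons. A methyl group sits on the ring nitrogen: C6 is its carbon, and H6 is one of its three hydrogens. C5 carries a doubly bonded oxygen and is joined to N4 by the amide bond on one side and to a ring methylene carbon on the other. N4 has three carbon neighbours: C5, C6 and the second ring methylene carbon. In the step, C6-H6 breaks and C5-H6 forms, so that H6 changes its partner from the methyl carbon to the carbonyl carbon. N4-C5 breaks, and the lactam ring opens. C6-N4 rises to a double bond. At the saddle point the reacting atoms H6, C5, N4 and C6 form a ring of four atoms. The product is an open chain with two new ends: C5 now bears the former H6 and forms an aldehyde group, and N4 is an imine nitrogen with C6 as its methylene end. The two barriers told here count from the minimum at the reactant end of the path; in this class one molecule passes through the saddle point; all at B3LYP-D3(BJ)/def2-SVP in the gas phase, the geometries and harmonic frequencies too. To the electronic barrier is added the change in zero-point energy, the energy that a molecule's vibrations keep even at absolute zero. This step's barrier is 83.4 kcal/mol in electronic energy and 80.1 kcal/mol with zero-point energy: a correction of -3.3 kcal/mol. 83 of this class's steps give a median correction of -4.1 kcal/mol; their middle four fifths span -5.1 kcal/mol to -3.6 kcal/mol; the step told here lies over that range. To estimate a further step of this class, take 4.1 kcal/mol off its electronic barrier and expect to be within 1.0 kcal/mol, as for at least four in five counted steps. Applied here the rule yields 79.3 kcal/mol, the calculation 80.1 kcal/mol; that leaves 0.8 kcal/mol, which is inside the margin; the margin is the greater distance from the median to an end of the range, so a step past the end nearer the median may still fall inside it.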